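Which bonds have to be made and broken in `CC(=O)c1ccc([C:1](=[O:4])/[CH:6]=[C:3](/C)[O:7][SiH3:5])cc1>>CC(=O)c1ccc(/[C:1]([O:4][SiH3:5])=[CH:6]/[C:3](C)=[O:7])cc1`?

The step drawn here, read from left to right, is a 1,5-shift of a silyl group between the two oxygens of a silyl enol ether of a 1,3-dicarbonyl compound. O4-Si5 is the bond to make and O7-Si5 is the bond to break: Si5, with its three hydrogens, passes from O7 to O4. In the reactant, O4 is a carbonyl oxygen, double-bonded to C1, and O7 is an ether oxygen, singly bonded to C3 and to Si5. C1 is a ketone carbon: it carries O4, C6 and a benzene ring, and that ring holds an acetyl group para to C1. C6 carries one hydrogen and is joined to C1 by a single bond and to C3 by a double bond. C3 carries O7 and a methyl group. Across the C6-C3 double bond, as drawn, C1 and O7 stand on the same side.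

On the way to the product, O4-C1 drops to a single bond and C3-O7 rises to a double bond. C1-C6 rises to a double bond and C6-C3 drops to a single bond. In the product, C3 is a ketone carbon carrying O7, C6 and the methyl group, and O4 is the enol ether oxygen, joined to C1 and Si5. Across the C1-C6 double bond, as drawn, O4 and C3 stand on the same side.

No structure was relaxed in a solvent model: each such model acts on the gas-phase geometries as they are; all barriers rest on electronic energies from B3LYP-D3(BJ)/def2-SVP; a barrier is counted from the reactant at its lowest located minimum. This step's barrier is 3.2 kcal/mol in a conductor-like polarizable continuum model of acetonitrile and 3.0 kcal/mol in the SMD (solvation model based on density) continuum model of acetonitrile: the change of model shifts the barrier by -0.2 kcal/mol. In the class as counted, 171 steps, the median shift of the barrier is -0.2 kcal/mol; eight of ten lie between -0.3 kcal/mol and -0.2 kcal/mol; this step is one of the counted; it lies at the upper edge of that span. Should a further step of the class come up, the barrier in the SMD model of acetonitrile is estimated as the one in the conductor-like model of acetonitrile less 0.2 kcal/mol, plus or minus 0.1 kcal/mol, the span's greatest distance from the median; the margin is as wide as the shift scatters in the class and says nothing of a model's accuracy. For the step at hand, 3.2 kcal/mol less 0.2 kcal/mol gives 3.0 kcal/mol, the very value computed in the SMD model of acetonitrile, to the tenth; had nothing been taken off, 0.2 kcal/mol would lie between the two.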